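At the reactant end of the path, before any bond has started to change, there are two intact molecules: `C/[CH:5]=[N+:4](/C)[O-:7]` and `CC(=O)[C:9]#[CH:1]`. The step as drawn is `C/[CH:5]=[N+:4](/C)[O-:7].CC(=O)[C:9]#[CH:1]>>CC(=O)[C:9]1=[CH:1][C@@H:5](C)[N:4](C)[O:7]1`.

As drawn, from left to right, this step is a 1,3-dipolar cycloaddition of a nitrone to an alkyne.

What does the nitrone bring? Its reacting atoms are a chain of three: C5, N4 and O7. C5 is joined to N4 by a double bond, and N4 is joined to O7 by a single bond. N4 carries a formal positive charge and O7 a formal negative charge. The two ends of the chain are C5 and O7.

What does the alkyne bring? Its reacting atoms are the two carbons of the triple bond, C9 and C1.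

What sits on these atoms? C5 bears a methyl group and a hydrogen. N4 bears a methyl group. O7 bears no substituent. C1 bears a hydrogen, and C9 bears an acetyl group, attached through the carbonyl carbon. So the ketone stands directly next to C9, and the hydrogen-bearing end of the alkyne is C1.

Which bonds are new? Two bonds form, and both join one molecule to the other. C5-C1 forms between the carbon end of the nitrone and the hydrogen-bearing carbon of the alkyne. O7-C9 forms between the oxygen end of the nitrone and the acetyl-bearing carbon of the alkyne. No bond breaks outright as drawn.

What becomes of the bonds already there? C5-N4 drops to a single bond. C1-C9 goes from a triple bond to a double bond. N4-O7 is drawn as a single bond on both sides of the arrow.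

What does the product look like? It is a neutral five-membered ring, running C5, N4, O7, C9, C1 and back to C5, and the formal charges of the nitrone are gone. The ring double bond lies between C9 and C1. C9 keeps the acetyl group and now also carries O7. C1 keeps its hydrogen. N4 keeps its methyl group. C5 keeps its methyl group and its hydrogen and is drawn as a stereocentre.

What is the shape at the top of the path? At the saddle point the reacting atoms C5, N4, O7, C9 and C1 form a ring of five atoms.

A bond's progress is the share made of its change in Wiberg bond order from end to end of the path; the energies, electronic, in the gas phase, at B3LYP-D3(BJ)/def2-SVP, count from the complex of the two partners.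

13.9 kcal/mol is the barrier, -41.8 kcal/mol the reaction energy.

The saddle point has C5-C1 at 2.06 Å (bond order 0.41) and O7-C9 at 2.31 Å (bond order 0.23).

31%: so far, on the mean, the two forming bonds have come at the saddle point; over 223 steps of the class, computed alike, the median is 31%, and the middle eight tenths run from 28% to 33%: this step lies inside that span.

Up to a reaction energy of -43.3 kcal/mol, their median, these steps make up the more downhill half, with saddle points at a median of 29%; the other half at 32%: in this class the bonds have come less far at the saddle points of the more downhill steps; this step is of the less downhill half.

Three classes computed alike, in the order of their median reaction energies, each with that median and with the median of how far the bonds have come at its saddle points: this step's own class, 223 steps: -43.3 kcal/mol, 31%; 36 steps of the kind a transfer of two hydrogens from an amine borane to an imine: -19.1 kcal/mol, 38%; 45 steps of the kind a loss of dihydrogen from a cyclohexa-1,4-diene to an arene: -3.4 kcal/mol, 47%.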